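Look at the two molecules as drawn, and at what sits on the atoms that react: `COC(=O)[N-:3]/[N+:9](C)=[N:7]/C.C1C[CH:1]=[CH:6]O1>>COC(=O)[N:3]1[N:9](C)[N:7](C)[C@@H:1]2CCO[C@H:6]12`.

As drawn, from left to right, this step is a 1,3-dipolar cycloaddition of an azimine to an alkene.

What do you find on the azimine? It is an open chain of three nitrogens. The end atom N3 carries a methoxycarbonyl group and the formal negative charge, the middle atom N9 carries a methyl group and the formal positive charge, and the other end atom N7 carries a methyl group of its own and is joined to N9 by a double bond. And the alkene? It is a five-membered ring of four carbons and one oxygen, with C1-C6 as its double bond. C6 is bonded directly to the ring oxygen, while C1 is bonded to a ring methylene.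

Now turn to the product side, where you have one molecule. Which bonds are new? Two bonds form: N7-C1 and N3-C6. Which bonds are gone? The drawing shows none broken outright, but two double bonds are lost: N7-N9 drops to a single bond, and C1-C6 drops to a single bond. What has become of the formal charges? N3 and N9 are both neutral as drawn. The new five-membered ring shares its C1-C6 edge with the oxygen ring, and C1 and C6 are stereocentres, each with its configuration specified in the drawing.

Throughout this class two molecules become one; both reaction energies are taken between the separate, relaxed molecules of the two sides, the reactant side's energy being taken off the product side's; the geometries, the harmonic frequencies and the energies all come from one level, B3LYP-D3(BJ)/def2-SVP in the gas phase. The correction of this step is +4.2 kcal/mol: its reaction energy is -45.5 kcal/mol in electronic energy and -41.3 kcal/mol with zero-point energy. Zero-point energy is what vibrations hold even at absolute zero; two molecules end as one, so free motion has turned into further vibrations, and the product side holds more zero-point energy. Taking every class together, over 22,029 computed steps in which two molecules become one, none larger than 28 non-hydrogen atoms, around a median of +4.5 kcal/mol, four in five of the corrections lie from +3.4 kcal/mol to +5.6 kcal/mol; for a similar step of a class not counted here: add 4.5 kcal/mol to its electronic reaction energy; margin 1.1 kcal/mol. That margin comes from the classes counted, most of them cycloadditions, and holds less often outside them. Among 232 counted steps of this class the median correction is +4.6 kcal/mol; +4.2 kcal/mol to +5.1 kcal/mol holds four in five; this step lies at the lower end of that range. For a further step of the class: add 4.6 kcal/mol to its electronic reaction energy to obtain the one with zero-point energy; margin 0.5 kcal/mol, as far as that range reaches from the median; the two margins come from how far the corrections scatter; the error of the level itself is in neither. This step by the coarser rule: -41.0 kcal/mol, against -41.3 kcal/mol from the calculation, a gap of 0.3 kcal/mol, inside that rule's margin of 1.1 kcal/mol. With the class's median instead, -45.5 kcal/mol plus 4.6 kcal/mol makes -40.9 kcal/mol, 0.4 kcal/mol away from the computed -41.3 kcal/mol, inside the class's margin of 0.5 kcal/mol; the nearer estimate is the coarser one.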